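What did the forecaster have to go on? It had the drawn reactant `C[C:8](=[O:9])[C:3](C)(C)[CH:1]=O`, the drawn product `CC(C)=C(C)OC=O`, and the list of bonds that change. It had no energy, no length and no bond order from any calculation.

The structures alone say this much. The formyl carbon C1 sits on the quaternary carbon C3, which also carries two methyl groups and the ketone carbon C8. In the product C1 is bonded to the former ketone oxygen O9. C3-C1 breaks and C1-O9 forms. C3-C8 rises to a double bond, and C8-O9 drops to a single bond. The reacting atoms C1, C3, C8 and O9 close a ring of four atoms at the transition state.

How high should the barrier be? The forecaster reasoned that the formyl carbon would accept an in-plane lone pair of the ketone oxygen, and it reasoned that this should make the shift cheaper than a purely pericyclic four-centre process. The forecaster argued that the departure of the formyl group from the fully substituted carbon should be helped by the alkyl-substituted enol double bond that would result. It thought that the small ring and the carbon-carbon bond to be cleaved should nevertheless keep the cost up. What should the saddle point look like? The forecaster expected bond making and bond breaking to go in one act with only a moderate drive, so it expected both partial bonds to be stretched yet engaged and the transition state to be central.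

Which distance has to be known to begin with? The bond that forms ends as C1-O9 measuring 1.34 Å at the product end of the path, and the optimised saddle point has C1-O9 measuring 1.85 Å at the transition state. On this distance, the forecast of 1.95 Å for C1-O9 was 0.10 Å too long, which counts as a hit. And the bond that breaks? It starts as C3-C1 measuring 1.53 Å at the reactant end of the path, and the calculation finds C3-C1 measuring 2.14 Å at the transition state. The forecast of 2.05 Å for C3-C1 was 0.09 Å too short, which counts as a hit.

Lengths alone leave open how far each bond has changed. A convention is needed here: by bond order is meant the Wiberg bond order in the IAO basis, by charge the IAO charge, at B3LYP-D3(BJ)/def2-SVP. In these terms, C1-O9 stands at 35% of its change in bond order at the transition state, while C3-C1 stands at 68% of its change in bond order. Over both, the two forming and breaking bonds have made 51% of their change in bond order on average. As to where the saddle point lies on the path, the blind forecast that the transition state would be central holds: the transition state is central.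

What remains is the height. For the energies, the level is M06-2X/def2-TZVP//B3LYP-D3(BJ)/def2-SVP in the gas phase and the energies are given in electronic energy, unless something else is named; a barrier is counted from the minimum at the reactant end of the path. The two ends of the path are separated by a 0.6 kcal/mol reaction energy in electronic energy between the minima at the two ends of the path at M06-2X/def2-TZVP//B3LYP-D3(BJ)/def2-SVP in the gas phase. The climb to the four-membered ring comes out as a 52.0 kcal/mol barrier in electronic energy above the minimum at the reactant end of the path at M06-2X/def2-TZVP//B3LYP-D3(BJ)/def2-SVP in the gas phase. Concerning that height, the blind forecast of 38.0 kcal/mol for the barrier in electronic energy above the minimum at the reactant end of the path at M06-2X/def2-TZVP//B3LYP-D3(BJ)/def2-SVP in the gas phase was 14.0 kcal/mol too low.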